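What separates the barrier of the step `O=[CH:4]O.[H]/[N:3]=[CH:2]/[CH:1]=[C:10]=[NH:6]>>[H]/[N:6]=[C:10]([C:4](=O)O)/[CH:1]=[CH:2]\[NH2:3]` in two kinds of calculation on one set of geometries, where does the step stand among its class, and what is to be allowed for on a next step of that class?

The steps of one class all share one pattern of changing bonds between the same elements; in this step a carbon-carbon bond forms, a hydrogen-nitrogen bond forms, a carbon-hydrogen bond breaks, a carbon-carbon single bond becomes a double bond, a carbon-carbon double bond becomes a single bond and a carbon-nitrogen double bond becomes a single bond; the members are steps that start from two molecules, taken from a public data set and computed anew. The class takes in which changing bonds share an atom and leaves out all else in a structure; in size the members go up to 9 non-hydrogen atoms.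

In formic acid, C4 carries H4, a doubly bonded oxygen and a hydroxyl group. The partner is an open chain of five heavy atoms: N3, C2, C1, C10 and N6. N3 is an imine nitrogen that bears one hydrogen and is doubly bonded to C2. C2 and C1 each bear one hydrogen and are joined by a single bond. C1 is doubly bonded to C10, and C10 is doubly bonded to N6, which bears one hydrogen; C10 is the central carbon of a ketenimine and bears no hydrogen. C4-C10 forms, joining the carbon of the acid to that central carbon. In the same step C4-H4 breaks and N3-H4 forms, with H4 passing from carbon to the imine nitrogen at the far end of the chain. N3-C2 drops to a single bond, C1-C2 rises to a double bond, and C10-C1 drops to a single bond. At the saddle point six of the seven named atoms form a ring, and the seventh lies outside it. New in the product are the carboxylic acid group on C10 and the amino group on N3, which now bears two hydrogens.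

The geometries come from B3LYP-D3(BJ)/def2-SVP; the barriers, electronic energies in the gas phase, count from the separated molecules. This step's barrier is 30.0 kcal/mol at M06-2X/def2-TZVP and 29.9 kcal/mol at ωB97M-V/def2-TZVP: it moves by -0.1 kcal/mol. Over 51 steps of the class, computed alike, that change has a median of +0.7 kcal/mol; its middle eight tenths run from -0.1 kcal/mol to +1.1 kcal/mol: this step lies at the lower edge of that span. Here the allowance outweighs the class's median move, +0.7 kcal/mol; for a next step of this class computed alike, add the class's median to its barrier at M06-2X/def2-TZVP and allow 0.8 kcal/mol either way for the barrier at ωB97M-V/def2-TZVP: it held in eight of ten or more of these steps. With nothing added this step's barriers at M06-2X/def2-TZVP and at ωB97M-V/def2-TZVP lie 0.1 kcal/mol apart; the sum with the median, 30.7 kcal/mol, is 0.8 kcal/mol off, within the allowance; for this one step adding the median widens the miss. The 51 steps counted include this step.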